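`[H]/N=C\[N:6](N)[CH2:7][CH3:8]` is the reactant as drawn: a nitrogen that carries an amino group, a formimidoyl group and an ethyl group. On the product side stand `[H]/N=C\[N+:6](N)=[C-:7]\[H]` and methane, `[CH4:8]`. C8-H7 forms, C7-H7 breaks and C7-C8 breaks. For the far side, where the path ends, the product molecules lie side by side in one complex.

Reactant end of the path, transition state, product end: in that order, the named atoms' IAO charges, at B3LYP-D3(BJ)/def2-SVP, in e: N6 -0.11, -0.04, 0.02; C7 -0.13, -0.28, -0.30; H7 0.14, 0.20, 0.14; C8 -0.39, -0.51, -0.54.

C7 is the methylene carbon of the ethyl group, joined to the central nitrogen and to the methyl carbon; in the drawn product it bears the formal negative charge. In the calculation, the largest shift toward negative charge among the named atoms on the way to the transition state is C7's: 0.15 e.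

Of the whole shift in charge on the named atoms the larger part lies before the transition state.

The Wiberg bond orders (IAO basis, at B3LYP-D3(BJ)/def2-SVP) of the bonds that change, again at the reactant end of the path, the transition state and the product end: C8-H7 0.00, 0.32, 0.97; C7-H7 0.94, 0.62, 0.01; C7-C8 1.02, 0.54, 0.00; C7-N6 0.99, 1.29, 1.67.

H7 is one of the two hydrogens on the methylene carbon, and C8 is the methyl carbon next to it; with C7 they make up the three-membered ring of the transition state, while N6 stands outside that ring.

A synchronicity of 1 would mean that the bonds that form or break (C8-H7, C7-H7 and C7-C8) have all gone through the same share of their change in bond order at the transition state; it is 0.88, and the bonds that only change their order are not counted in it.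

C7 keeps one hydrogen and its link to the nitrogen N6, which is drawn with a formal positive charge in the product, and C7-N6 rises to a double bond.

The Wiberg orders of an atom's own changing bonds, summed at the reactant end of the path, then at the transition state, then at the product end: C7 (C7-H7, C7-C8 and C7-N6): 2.95, 2.45, 1.68, with a value at the transition state that is neither its lowest nor its highest by as much as 0.10.

For the expulsion of methane from the ethyl group, with H7 passing from C7 to C8, the computed path has a barrier of 83.1 kcal/mol in electronic energy above the minimum at the reactant end of the path at ωB97M-V/def2-TZVP//B3LYP-D3(BJ)/def2-SVP in the gas phase.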